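How high is the barrier of the step `C=[C:2](C)[NH:8]/[C:9](N)=[N:7]/C>>[H]/[N:8]=[C:9](\N)[N:7](C)[C:2](=C)C`, and what does that say for a next step of its kind? N7-C2 has to form and C2-N8 has to break. This step is classed by the bonds that change in it: a carbon-nitrogen bond forms, a carbon-nitrogen bond breaks, a carbon-nitrogen single bond becomes a double bond and a carbon-nitrogen double bond becomes a single bond; the other members are steps that start from one molecule, taken from two public data sets and computed anew, that share this pattern. For the class it counts which bonds change and which of them share an atom, nothing else in the molecule; no member has more than 9 non-hydrogen atoms. The reactant is a guanidine with C9 at its centre, bonded to three nitrogen atoms. N7 is the imine nitrogen, joined to C9 by the drawn double bond, and it carries a methyl group. N8 is joined to C9 by a single bond and carries one hydrogen and the isopropenyl group, attached through C2. The third nitrogen on C9 is an unsubstituted amino group. C2 is the inner alkene carbon: besides N8 it bears a methyl group and a double bond to a methylene end. The isopropenyl group passes from N8 to N7. N7-C9 drops to a single bond and C9-N8 rises to a double bond. At the saddle point the reacting atoms N7, C2, N8 and C9 form a ring of four atoms. The product is a guanidine in which N7 bears the methyl and isopropenyl groups and N8 is an imine nitrogen with its one hydrogen. Barriers from the minimum at the reactant end of the path, in electronic energy, in the gas phase, on geometries optimised at B3LYP-D3(BJ)/def2-SVP. -0.4 kcal/mol: by so much this step's barrier moves from B3LYP/def2-SVP, 58.4 kcal/mol, to B3LYP-D3(BJ)/def2-SVP, 58.0 kcal/mol. Eight of ten of the 83 steps of its class computed alike show a move between -0.8 kcal/mol and +0.7 kcal/mol, with a median of 0.0 kcal/mol: this step lies inside that span. In the median the class hardly moves, by 0.0 kcal/mol: what matters is the allowance; for a next step of this class computed alike, add the class's median to its barrier at B3LYP/def2-SVP and allow 0.8 kcal/mol either way for the barrier at B3LYP-D3(BJ)/def2-SVP: the sum lay that near in eight of ten or more of the steps counted. This step's own barriers, 58.4 kcal/mol at B3LYP/def2-SVP and 58.0 kcal/mol at B3LYP-D3(BJ)/def2-SVP, differ by 0.4 kcal/mol; the sum with the median, 58.4 kcal/mol, is 0.4 kcal/mol off, within the allowance. The 83 steps counted include this step.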